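`CO[C:9](=[O:6])[CH-:1][N+:3]#[C:5]C(F)F>>CO[c:9]1[o:6][c:5](C(F)F)[n:3][cH:1]1`

`CO[C:9](=[O:6])[CH-:1][N+:3]#[C:5]c1ccc(F)cc1>>CO[c:9]1[o:6][c:5](-c2ccc(F)cc2)[n:3][cH:1]1`

Read from left to right, both reactions drawn here are of one class: each is a ring closure of a C-acyl nitrile ylide to an oxazole.

Both reactions share one reacting skeleton: a methyl ester whose carbonyl carbon C9 carries the double-bonded oxygen O6 and a methoxy group. C9 is joined to C1, which bears one hydrogen and a formal negative charge, and C1 is joined to N3, which bears a formal positive charge and is triple-bonded to C5. In the difluoromethyl member and the 4-fluorophenyl member alike, O6 attaches to C5 and the new bond C5-O6 forms; no bond breaks. As drawn, C9-O6 drops to a single bond, C1-C9 rises to a double bond, and C5-N3 drops to a double bond. The one group that differs stands directly on C5, an atom that gains a bond in the closure. The difluoromethyl member has there a carbon bearing two fluorines and one hydrogen; the 4-fluorophenyl member has a benzene ring carrying fluorine at the position opposite its link to C5. Each product is an oxazole, with a five-membered ring of three carbons, one nitrogen and one oxygen, and no formal charge. In it, C9 keeps the methoxy group and C5, between O6 and N3, keeps the varied group.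

Every barrier below is computed at B3LYP-D3(BJ)/def2-SVP in the gas phase; each structure is optimised at B3LYP-D3(BJ)/def2-SVP, and the harmonic frequencies are computed on it at the same level; the two barriers have the same kind of zero: the reactant at its lowest located minimum; gaps of 1.0 kcal/mol or less are left uncalled; 298.15 K and 1 atm, ideal gas, are the conditions of the free energies.

For the difluoromethyl member the barrier in electronic energy is 8.6 kcal/mol, for the 4-fluorophenyl member it is 7.1 kcal/mol; between the two lies a gap of 1.5 kcal/mol, the 4-fluorophenyl member being the lower.

The difluoromethyl member's barrier stands at 9.8 kcal/mol and the 4-fluorophenyl member's at 7.9 kcal/mol in free energy; the gap is 1.9 kcal/mol, and the lower barrier is the 4-fluorophenyl member's.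

Going from electronic energy to free energy, the barrier of the difluoromethyl member moves by +1.2 kcal/mol, that of the 4-fluorophenyl member by +0.8 kcal/mol; the gap, the 4-fluorophenyl member's barrier less the difluoromethyl member's, goes from -1.5 kcal/mol to -1.9 kcal/mol: a move of 0.4 kcal/mol.

Over 39 counted pairs, made of 40 reactions of this class, a barrier's move has a median size of 0.8 kcal/mol, a gap's move one of 0.4 kcal/mol, and eight of ten gaps move by no more than 0.9 kcal/mol; among the 22 pairs with a called gap in electronic energy the order is the same in free energy for 16, the other way round for none and too close to call for 6; this pair is one of those counted.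

For a further pair of this class, the gap in free energy is usually found within 0.9 kcal/mol of the gap in electronic energy; a barrier by itself moves by 0.8 kcal/mol in the median, at least twice as far as a gap (0.4 kcal/mol); these numbers are on the change of the kind of energy alone, not on how true the harmonic treatment is.

Worked on this pair: a move of 0.4 kcal/mol, within the allowance of 0.9 kcal/mol; the pair's order holds: the 4-fluorophenyl member has the lower barrier in electronic energy and in free energy.

How often such an estimate holds was counted on some computed cases of the class; for further cases it may hold less often.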